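How high is the climb in this step, and what does its transition state look like: `C1CC1[N+:6](=[CH2:8])[O-:2].CN(C)/[CH:1]=[CH:7]/C#N>>CN(C)[C@H:1]1[O:2][N:6](C2CC2)[CH2:8][C@@H:7]1C#N`?

On seeing the structures, the forecaster thought the alkene would be strongly polarized. Let us read the drawing slowly, then come back to that thought.

As drawn, from left to right, this step is a 1,3-dipolar cycloaddition of a nitrone to an alkene. Partner A is `[CH2:8]=[N+:6]([O-:2])C1CC1`, which bears O2, N6 and C8, and partner B is `CN(C)/[CH:1]=[CH:7]/C#N`, which bears C1 and C7. In partner A, C8 is the methylene end, doubly bonded to N6, and N6 carries the cyclopropyl ring and O2. In partner B, C1 carries the dimethylamino group, C7 carries the cyano group, and a double bond joins C1 and C7. Two bonds form: C8-C7 and O2-C1. C8-N6 drops to a single bond, and C7-C1 drops to a single bond. The product holds a five-membered ring. The transition state in question has the endo shape.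

Now back to the forecast. The forecaster reasoned that the amino group would make C1 partly positive under attack by O2. It reasoned that the cyano group should stabilize negative character building at C7 as C8 came in. The forecaster expected the two new bonds to form quite asynchronously because the alkene should be so polarized. It expected C8-C7 to be well along at the transition state. It expected O2-C1 to be still long, since the amino group should resist attack by oxygen until positive charge at C1 was better developed. The forecaster judged that the dimethylamino group would raise the energy of the alkene, which is true of its HOMO but mistaken for the alkene itself, as the group stabilizes it by conjugation. It reasoned that such a push-pull alkene would be a weak partner for a simple nitrone. The forecaster inferred a value for the barrier and values for both lengths. The forecaster concluded that the transition state would be early, given one bond along, one bond loose and a strongly exothermic step.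

Now we open the calculation and take the geometry before anything else. Along the path the bonds change in one stage. The closed ring has C8-C7 measuring 1.55 Å at the product end of the path, and the optimised transition state has C8-C7 measuring 2.06 Å at the transition state. The forecast of 2.15 Å for C8-C7 is 0.09 Å longer than the calculated value and counts as a hit.

Turn to the carbon-oxygen bond. Here the closed ring has O2-C1 measuring 1.46 Å at the product end of the path, while the computed saddle point has O2-C1 measuring 2.11 Å at the transition state. The forecast of 2.45 Å for O2-C1 is 0.34 Å longer than the calculated value.

From geometry we go to energy. Unless something else is named, an energy here is an electronic energy with zero-point energy at ωB97M-V/def2-TZVP on geometries from B3LYP-D3(BJ)/def2-SVP in the gas phase and a barrier is counted from the separated molecules. Over the whole step, the calculation gives a -25.0 kcal/mol reaction energy at ωB97M-V/def2-TZVP//B3LYP-D3(BJ)/def2-SVP in the gas phase, in electronic energy with zero-point energy, between the separate, relaxed molecules of the two sides. Reaching the transition state has a price on each side. The bill opens with 19.0 kcal/mol of electronic energy to distort partner A into its transition-state shape at B3LYP-D3(BJ)/def2-SVP in the gas phase. Next comes 12.9 kcal/mol of electronic energy to distort partner B into its transition-state shape at B3LYP-D3(BJ)/def2-SVP in the gas phase. Against these stands an electronic interaction energy of -24.8 kcal/mol between the two distorted partners at the transition state at B3LYP-D3(BJ)/def2-SVP in the gas phase. The 19.0 kcal/mol of electronic energy to distort partner A, the 12.9 kcal/mol of electronic energy to distort partner B and the electronic interaction energy of -24.8 kcal/mol between them add up to the barrier of 7.1 kcal/mol in electronic energy above the separated molecules at B3LYP-D3(BJ)/def2-SVP in the gas phase. The climb you asked about comes out as a barrier of 12.1 kcal/mol at ωB97M-V/def2-TZVP//B3LYP-D3(BJ)/def2-SVP in the gas phase, in electronic energy with zero-point energy, above the separated molecules. The blind forecast of 14.0 kcal/mol for the barrier in electronic energy with zero-point energy above the separated molecules at ωB97M-V/def2-TZVP//B3LYP-D3(BJ)/def2-SVP in the gas phase lies 1.9 kcal/mol over the calculated value and counts as a hit.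

It helps to see what passes between the partners. Before charges and bond orders, a word on what they mean: bond orders are Wiberg bond orders in the IAO basis and charges are IAO charges, at B3LYP-D3(BJ)/def2-SVP. Among the frontier orbitals, the gap from the HOMO of partner B to the LUMO of partner A at B3LYP-D3(BJ)/def2-SVP, 5.2 eV, is smaller than the gap from the HOMO of partner A to the LUMO of partner B at B3LYP-D3(BJ)/def2-SVP, 5.7 eV. In the charges, partner B has given up 0.08 e of charge at the transition state, and partner A has taken up 0.08 e of charge at the transition state.

Last come the bonds themselves. The two new bonds stand at a bond order of 0.46 for C8-C7 at the transition state and a bond order of 0.33 for O2-C1. The drawn double bonds stand at a bond order of 1.33 for C8-N6 and a bond order of 1.26 for C7-C1. As a share of the whole change, C8-C7 has made 48% of its change in bond order, and O2-C1 has made 37% of its change in bond order. The two forming bonds have made 42% of their change in bond order on average, and the calculation adds a synchronicity of 0.86 at the transition state.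

And the look of the transition state as a whole? The blind forecast that the transition state would be early does not hold: this is a central transition state.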